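What did the forecaster have in front of it? Only drawings. I lay them out for myself. One reactant is `N=[CH2:9]`, the other is `N[NH2:6]`. The products are `[H][H]` and `[H]/N=[CH:9]\[NH:6]N`. It also had the list of changing bonds. It had no geometry, no energy and no bond order of the saddle point.

I read the drawings. C9 carries H9 in the imine. N6 carries H6 in the hydrazine. In the products the two hydrogens sit in one molecule and N6 is bonded to C9. So H6-H9 forms and N6-C9 forms. C9-H9 breaks and N6-H6 breaks. Four bonds change, two of each kind. The reacting atoms C9, H9, H6 and N6 form a ring of four atoms at the transition state.

Now the forecaster's line of thought. The forecaster reasoned that a small ring of this kind should be costly. It reasoned that both hydrogens would have to approach each other while their bonds to the heavy atoms are stretched. It mistakenly thought that no nearby lone pair would ease the exchange, though N6 itself has a lone pair that can attack the imine carbon. The forecaster judged that the energies of the two sides should roughly balance, so that the barrier would be set by the poor bonding in the ring. A high barrier was what it expected.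

On the lengths, the forecaster mistook C9-H9 for the stiffer bond, though N6-H6 is in fact stiffer, and expected C9-H9 to be clearly stretched. It expected N6-H6 to be stretched as well, though by a smaller amount. The forecaster assumed that both breaking bonds would be partly gone and the new ones partly made. It concluded that the transition state should be central.

I turn to the calculation.

The energies are electronic energies at B3LYP-D3/TZVP in the gas phase, each side as the set optimised it, each molecule on its own: the energies and the saddle point come from the RGD1 data set, which assigned the saddle point to this reaction with a trained classifier and reports no path followed from it at a DFT level. Ours are the bond orders (Wiberg, IAO basis) and the IAO charges, at B3LYP-D3(BJ)/def2-SVP on the set's geometries.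

I take the geometry of the ring one bond at a time. I ask about the bond from carbon to hydrogen, and the optimised saddle point has a C9-H9 distance of 1.86 Å at the transition state. On this length, the forecast of 1.55 Å for C9-H9 came out 0.31 Å too short. Next I look at the bond from nitrogen to hydrogen, where the same structure has an N6-H6 distance of 1.11 Å. The forecast of 1.35 Å for N6-H6 came out 0.24 Å too long.

Two ring edges remain. The forming bonds come out as an H6-H9 distance of 1.36 Å and an N6-C9 distance of 1.55 Å.

Lengths are one measure. Bond orders are the other. For the breaking pair, the bond order of N6-H6 at the transition state, 0.63, is larger than that of C9-H9, 0.28. For the forming pair, the bond order of H6-H9 at the transition state, 0.22, is smaller than that of N6-C9, 0.82.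

How far has each bond come? At carbon: N6-C9 has made 71% of its change in bond order at the transition state, and C9-H9 has made 70% of its change in bond order. For the two remaining bonds: N6-H6 has made 33% of its change in bond order, and H6-H9 has made 22% of its change in bond order. I note one more figure, a synchronicity of 0.71 at the transition state. Over the whole ring, the four forming and breaking bonds have made 49% of their change in bond order on average at the transition state. As to where the saddle point lies, the blind forecast that the transition state would be central holds: the saddle point is central.

Now the energies. I commit to the balance of the two sides before the height. The computed energies yield a reaction energy that comes to -1.1 kcal/mol. The back reaction faces a 69.9 kcal/mol reverse barrier above the separate products. The forward step has a 68.8 kcal/mol barrier above the separate reactants. Set against that height, the blind forecast of 75.0 kcal/mol for the barrier came out 6.2 kcal/mol too high.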